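`CCC[CH2:1][C:7](=O)[CH:8]=[N+:3]=[N-:4]`

C1-C8 has to be made, and C1-C7 and C8-N3 have to be broken, in `CCC[CH2:1][C:7](=O)[CH:8]=[N+:3]=[N-:4]>>CCC[CH2:1][CH:8]=[C:7]=O.[N:3]#[N:4]`. As drawn, from left to right, this step is a Wolff rearrangement.

The reactant is a diazo ketone: an open chain of six carbons with the diazo group on the terminal carbon. Its carbonyl carbon, C7, has three neighbours as drawn: the oxygen, joined by a double bond, and C1 and C8, each joined by a single bond. C1 is the methylene carbon of an unbranched butyl group that is attached to C7, and the three other carbons of that group take part in no bond change. C8 bears one hydrogen and is joined by a double bond to N3, which is joined by a double bond to the terminal N4. As drawn, N3 carries a formal positive charge and N4 a formal negative charge, and the molecule as a whole is neutral. Neither side of the reaction holds a ring.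

Two molecules stand on the right. The larger is a ketene, in which the new C1-C8 bond places the butyl group on C8 beside its hydrogen, and C7-C8 rises to a double bond. C7 now bears two double bonds, one to C8 and one to the oxygen, and no bond to hydrogen changes anywhere in the step. The other molecule is dinitrogen, released by the loss of C8-N3, with N3 and N4 joined by a triple bond and carrying no formal charge.

Both barriers are electronic energies in the gas phase, counted from the reactant at its lowest located minimum, on geometries from B3LYP-D3(BJ)/def2-SVP. This step's barrier is 43.9 kcal/mol at B3LYP-D3(BJ)/def2-SVP and 33.6 kcal/mol at ωB97M-V/def2-TZVP: it moves by -10.3 kcal/mol. Among the 101 steps of its class computed alike the median move is -10.2 kcal/mol; between -11.1 kcal/mol and -8.2 kcal/mol lie eight of ten: this step lies inside that span. For a next step of this class computed alike: add the class's median to the barrier at B3LYP-D3(BJ)/def2-SVP and allow for 2.0 kcal/mol: in eight of ten or more of these steps the sum lay that near the barrier at ωB97M-V/def2-TZVP. This step's own sum, 33.7 kcal/mol, misses its barrier at ωB97M-V/def2-TZVP by 0.1 kcal/mol: within the allowance; without the median added the miss is 10.3 kcal/mol; this step is one of the 101 steps counted.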